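Four bonds have to change in `COC(=O)[c:2]1nc[cH:5][n:8][n:4]1.CO[C:1]#[CH:7]>>COC(=O)[c:2]1nc[cH:5][cH:7][c:1]1OC.[N:8]#[N:4]`: C2-C1 and C5-C7 form, C2-N4 and N8-C5 break. On the left, `COC(=O)[c:2]1nc[cH:5][n:8][n:4]1` is a six-membered ring with three nitrogen atoms. C2 carries the ester group and is joined to N4, N4 is joined to N8, and N8 is joined to C5, which bears a hydrogen. In `[CH:7]#[C:1]OC` a triple bond joins C1, which carries the methoxy group, to C7, which bears a hydrogen.

What stands on the right? N4 and N8 have left the ring as `N#N`. C1 and C7 are now members of the six-membered ring of `COC(=O)[c:2]1nc[cH:5][cH:7][c:1]1OC`, where the ester group on C2 and the methoxy group on C1 are neighbours.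

What kind of step joins these two sides, and where does the path go from its saddle point?

As drawn, from left to right, this step is a Diels-Alder reaction of a triazine or pyridazine with an alkyne in which dinitrogen leaves in the same kinetic step.

From the saddle point the path followed at this level leads down to the aromatic ring and dinitrogen and passes the bicyclic adduct's geometry without stopping at a minimum.

Where do the structures behind the energies come from? The saddle point and the minima on both sides were optimised at B3LYP-D3(BJ)/def2-SVP. Every other level met below is a single point on those geometries.

How high does the saddle point stand over the two starting molecules? For all that comes next, unless something else is named, an energy here is an electronic energy at B3LYP-D3(BJ)/def2-SVP in the gas phase and a barrier is counted from the separated molecules. The step itself has a barrier that comes to 14.9 kcal/mol above the separated molecules, in electronic energy at B3LYP-D3(BJ)/def2-SVP in the gas phase.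

What does each of the other levels give for this one saddle point? The series opens with a barrier that comes to 22.6 kcal/mol above the separated molecules, in electronic energy at B3LYP/6-31G(d)//B3LYP-D3(BJ)/def2-SVP in the gas phase. Next comes a barrier that comes to 15.9 kcal/mol above the separated molecules, in electronic energy at PBE0-D3(BJ)/def2-TZVP//B3LYP-D3(BJ)/def2-SVP in the gas phase. The third entry is a barrier that comes to 17.5 kcal/mol above the separated molecules, in electronic energy at M06-2X/6-31G(d)//B3LYP-D3(BJ)/def2-SVP in the gas phase. Then the step shows a barrier that comes to 19.8 kcal/mol above the separated molecules, in electronic energy at M06-2X/6-311+G(d,p)//B3LYP-D3(BJ)/def2-SVP in the gas phase. The series closes with a barrier that comes to 21.4 kcal/mol above the separated molecules, in electronic energy at ωB97X-D/6-311+G(d,p)//B3LYP-D3(BJ)/def2-SVP in the gas phase.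

And what separates the two sides of the equation, the ring and dinitrogen on the right from the starting pair on the left? The calculation begins with a reaction energy of -108.7 kcal/mol between the separate, relaxed molecules of the two sides, in electronic energy at B3LYP-D3(BJ)/def2-SVP in the gas phase. In the same sequence of levels there follows a reaction energy of -106.4 kcal/mol between the separate, relaxed molecules of the two sides, in electronic energy at B3LYP/6-31G(d)//B3LYP-D3(BJ)/def2-SVP in the gas phase. The next entry is a reaction energy of -108.8 kcal/mol between the separate, relaxed molecules of the two sides, in electronic energy at PBE0-D3(BJ)/def2-TZVP//B3LYP-D3(BJ)/def2-SVP in the gas phase. After that stands a reaction energy of -110.8 kcal/mol between the separate, relaxed molecules of the two sides, in electronic energy at M06-2X/6-31G(d)//B3LYP-D3(BJ)/def2-SVP in the gas phase. The step then has a reaction energy of -109.3 kcal/mol between the separate, relaxed molecules of the two sides, in electronic energy at M06-2X/6-311+G(d,p)//B3LYP-D3(BJ)/def2-SVP in the gas phase. Last in the series comes a reaction energy of -109.4 kcal/mol between the separate, relaxed molecules of the two sides, in electronic energy at ωB97X-D/6-311+G(d,p)//B3LYP-D3(BJ)/def2-SVP in the gas phase.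

How far does each barrier lie from the one at the geometry's own level? Taking the levels in the same sequence, with B3LYP-D3(BJ)/def2-SVP as the reference, B3LYP/6-31G(d)//B3LYP-D3(BJ)/def2-SVP gives a barrier, counted from the separated molecules, that is 7.7 kcal/mol higher, in electronic energy in the gas phase. For the second of them, with B3LYP-D3(BJ)/def2-SVP as the reference, PBE0-D3(BJ)/def2-TZVP//B3LYP-D3(BJ)/def2-SVP moves the barrier, counted from the separated molecules, by no more than 1.0 kcal/mol, in electronic energy in the gas phase: the two values count as about the same. Turning to the third, with B3LYP-D3(BJ)/def2-SVP as the reference, M06-2X/6-31G(d)//B3LYP-D3(BJ)/def2-SVP gives a barrier, counted from the separated molecules, that is 2.6 kcal/mol higher, in electronic energy in the gas phase. The fourth comes next, and with B3LYP-D3(BJ)/def2-SVP as the reference, M06-2X/6-311+G(d,p)//B3LYP-D3(BJ)/def2-SVP gives a barrier, counted from the separated molecules, that is 4.9 kcal/mol higher, in electronic energy in the gas phase. For the last, with B3LYP-D3(BJ)/def2-SVP as the reference, ωB97X-D/6-311+G(d,p)//B3LYP-D3(BJ)/def2-SVP gives a barrier, counted from the separated molecules, that is 6.5 kcal/mol higher, in electronic energy in the gas phase.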